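Notes to self on `Fc1cccc([C:6]#[N+:1][O-:8])c1.O=C[C:5](Cl)=[CH2:9]>>O=C[C@:5]1(Cl)[O:8][N:1]=[C:6](c2cccc(F)c2)[CH2:9]1`. Start with what sits where. In `Fc1cccc([C:6]#[N+:1][O-:8])c1` the carbon C6 hangs on the ring of the fluorophenyl group, with the fluorine meta to it; C6 is triply bonded to N1, which carries the formal positive charge, and N1 is bonded to O8, which carries the negative one. In `O=C[C:5](Cl)=[CH2:9]` the alkene runs from C9, a plain methylene end, to C5, and C5 holds both the chlorine and the aldehyde group. The two ends of the alkene are therefore very differently dressed: two hydrogens on one side, two substituents on the other.

The product `O=C[C@:5]1(Cl)[O:8][N:1]=[C:6](c2cccc(F)c2)[CH2:9]1` is a five-membered ring made of C5, O8, N1, C6 and C9. Reading it against the starting materials: C6-C9 forms and O8-C5 forms. Inside the fragments, C6-N1 drops to a double bond and C9-C5 drops to a single bond. C5 ends up as a stereocentre with four different neighbours: chlorine, the aldehyde carbon, O8 and C9. At the saddle point the reacting atoms form a ring of five atoms, and the aldehyde carbonyl group is s-cis to the reacting C9-C5 double bond.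

Questions to carry along. How high is the climb? Where on the path does the top lie? Do the two new bonds close side by side, or does one of them run on its own schedule?

Conventions, once: energies are given in electronic energy at B3LYP-D3(BJ)/def2-SVP in the gas phase, unless something else is named, and a barrier is counted from the complex of the two partners; bond orders are Wiberg bond orders in the IAO basis and charges are IAO charges.

Now walk the path from the reactant end. The thing to watch is the pair of gaps, methylene carbon to C6 and oxide oxygen to the substituted carbon C5. Close to the top of the climb, at 25% of the stretch of the path in which the bonds change the electronic energy at B3LYP-D3(BJ)/def2-SVP in the gas phase is 13.4 kcal/mol above the complex of the two partners, with C6-C9 at 2.18 Å (bond order 0.28), O8-C5 at 2.51 Å (0.12). For the position of the top itself, the transition state comes at 28% of the stretch of the path in which the bonds change. The height there is a barrier in electronic energy above the complex of the two partners at B3LYP-D3(BJ)/def2-SVP in the gas phase that comes to 13.5 kcal/mol. A single-point check on the same geometry yields a barrier in electronic energy above the complex of the two partners at ωB97M-V/def2-TZVP//B3LYP-D3(BJ)/def2-SVP in the gas phase that comes to 17.0 kcal/mol.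

Past the top, keep watching the same two distances and ask what remains to be done at the oxygen end of the ring. Near the product end, at 98% of the stretch of the path in which the bonds change the electronic energy at B3LYP-D3(BJ)/def2-SVP in the gas phase is 29.6 kcal/mol below the complex of the two partners, with C6-C9 at 1.52 Å (bond order 0.99), O8-C5 at 1.54 Å (0.87).

That leaves the question of timing between the two new bonds. To locate each one, note where its change reaches the midpoint: C6-C9 is half changed at 37% of the stretch of the path in which the bonds change, and O8-C5 is half changed at 67% of that stretch. As for the number of stages, the path runs in one stage. On the sequence within it, along the path O8-C5 lags behind C6-C9.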